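Starting from the drawing, `COC(=O)[C@:9]12C(C)(C)C[C@H:7]([CH:5]=[N:6]1)[N:8]=[N:2]2>>COC(=O)[C:9]1=[N:6][CH:5]=[CH:7]CC1(C)C.[N:8]#[N:2]`: C9 carries the methyl ester, has the carbon with the two methyl groups as a neighbour, and is also bonded to N2 and N6. C7, the other bridgehead, bears one hydrogen, a ring methylene, C5 and N8. The step drawn here, read from left to right, is a retro-Diels-Alder loss of dinitrogen from the bridged adduct of an azine and an alkene or allene. Worth picturing the reactant as a bicycle, with three two-atom bridges between C9 and C7: N2 and N8 joined by a double bond, C5 and N6 joined by a double bond, and the dimethyl carbon with the methylene. Two bonds break: C9-N2 and N8-C7. N2-N8 rises to a triple bond in the departing dinitrogen, `N#N`. In the six-membered ring of `COC(=O)[C:9]1=[N:6][CH:5]=[CH:7]CC1(C)C`, C9-N6 rises to a double bond, C7-C5 rises to a double bond, and C5-N6 drops to a single bond. C9 ends with N6 as its one nitrogen neighbour, and C7 ends with no nitrogen neighbour, just C5, the methylene and its hydrogen. Both barriers start from the reactant at its lowest located minimum; B3LYP-D3(BJ)/def2-SVP, gas phase, is the level of geometries, harmonic frequencies and energies alike; in this class one molecule passes through the saddle point. A barrier with zero-point energy is the electronic barrier plus the change in the energy that vibrations retain at absolute zero. The correction of -1.7 kcal/mol carries this step's electronic barrier, 6.1 kcal/mol, to the barrier with zero-point energy, 4.4 kcal/mol. Counted over 562 of the class's steps, the correction has a median of -1.9 kcal/mol; the middle four fifths reach from -2.0 kcal/mol to -1.7 kcal/mol; the step told here lies at the upper end of that range. The rule to carry over: electronic barrier less 1.9 kcal/mol gives the barrier with zero-point energy, within 0.2 kcal/mol for at least four in five counted steps. Applied here the rule yields 4.2 kcal/mol, the calculation 4.4 kcal/mol; that leaves 0.2 kcal/mol, which is inside the margin.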